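In `C/[CH:9]=[CH:1]/[CH:7]=[CH2:5].O=C1C[C:6](=[CH2:4])C(=O)O1>>C[C@H:9]1[CH:1]=[CH:7][CH2:5][C@@:6]2(CC(=O)OC2=O)[CH2:4]1`, a methyl group sits on C9 at one end of the four-carbon chain C9, C1, C7, C5, and the other end, C5, is a bare methylene end. C6 carries the exocyclic methylene C4 and belongs to a five-membered anhydride ring, with one ring carbonyl directly on C6 and the other reached through a ring methylene. Two new bonds must form, C5-C6 and C9-C4. C7-C1 rises to a double bond, while C5-C7, C1-C9 and C6-C4 each drop to a single bond. As drawn, from left to right, this step is a Diels-Alder reaction.

The forecaster reasoned that the methyl group would make the diene electron-rich. It reasoned that the anhydride would make the exocyclic double bond electron-poor. That pairing should lower the barrier relative to an unactivated one. The forecaster judged the activation by the anhydride to be moderate. Two substituents on C6 should make bond formation there somewhat harder. The barrier should therefore sit somewhat above those of the simplest anhydride cases. Trading two pi bonds for two new single bonds should make the step run downhill. The new quaternary carbon at C6 should cost something in return.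

The saddle point of this step is exo, with the reacting atoms in a ring of six atoms. A convention comes first: unless something else is named, an energy here is an electronic energy at ωB97M-V/def2-TZVP on geometries from B3LYP-D3(BJ)/def2-SVP in the gas phase, and a barrier is counted from the separated molecules. The bare electronic energy of this saddle point gives a barrier in electronic energy above the separated molecules at ωB97M-V/def2-TZVP//B3LYP-D3(BJ)/def2-SVP in the gas phase that comes to 16.3 kcal/mol. The blind forecast of 17.0 kcal/mol for the barrier in electronic energy above the separated molecules at ωB97M-V/def2-TZVP//B3LYP-D3(BJ)/def2-SVP in the gas phase lies 0.7 kcal/mol over the calculated value and counts as a hit.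

That figure is one of several for the same saddle point. Zero-point energy is the vibrational energy that a molecule keeps even at absolute zero. Including it gives a barrier in electronic energy with zero-point energy above the separated molecules at ωB97M-V/def2-TZVP//B3LYP-D3(BJ)/def2-SVP in the gas phase that comes to 18.3 kcal/mol. The enthalpy stage brings a barrier in enthalpy above the separated molecules at ωB97M-V/def2-TZVP//B3LYP-D3(BJ)/def2-SVP in the gas phase that comes to 17.4 kcal/mol. Free energy comes next, with a barrier in free energy (harmonic, 1 atm) above the separated molecules at ωB97M-V/def2-TZVP//B3LYP-D3(BJ)/def2-SVP in the gas phase that comes to 31.9 kcal/mol. The change of standard state brings a barrier in free energy (harmonic, 1 M) above the separated molecules at ωB97M-V/def2-TZVP//B3LYP-D3(BJ)/def2-SVP in the gas phase that comes to 30.0 kcal/mol, and the treatment of low modes a barrier in free energy (low modes after Grimme, 1 M) above the separated molecules at ωB97M-V/def2-TZVP//B3LYP-D3(BJ)/def2-SVP in the gas phase that comes to 30.5 kcal/mol.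

The method can be varied while the geometries stay as they are. With the saddle point and the minima on both sides kept as optimised at B3LYP-D3(BJ)/def2-SVP, the barrier in electronic energy above the separated molecules in the gas phase comes to 9.9 kcal/mol at B3LYP-D3(BJ)/def2-SVP, 13.4 kcal/mol at B3LYP-D3(BJ)/def2-TZVP, 12.2 kcal/mol at M06-2X/6-31G(d), 17.3 kcal/mol at ωB97X-D/def2-TZVP and 16.3 kcal/mol at ωB97M-V/def2-TZVP. Set against the geometry's own level, in electronic energy in the gas phase, the change from B3LYP-D3(BJ)/def2-SVP to B3LYP-D3(BJ)/def2-TZVP//B3LYP-D3(BJ)/def2-SVP raises the barrier, counted from the separated molecules, by 3.5 kcal/mol.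

Two continuum solvents come last. Going from the gas phase to the SMD (solvation model based on density) continuum model of acetonitrile at B3LYP-D3(BJ)/def2-SVP, in electronic energy, moves the barrier, counted from the separated molecules, by 0.0 kcal/mol, which counts as about the same. For the second solvent, going from the gas phase to the SMD (solvation model based on density) continuum model of toluene at B3LYP-D3(BJ)/def2-SVP, in electronic energy, moves the barrier, counted from the separated molecules, by 0.3 kcal/mol, which counts as about the same.

The step leads to `C[C@H]1C=CC[C@@]2(CC(=O)OC2=O)C1`. The path shows a reaction energy of -37.8 kcal/mol in electronic energy between the minima at the two ends of the path at ωB97M-V/def2-TZVP//B3LYP-D3(BJ)/def2-SVP in the gas phase. The separated species give a reaction energy of -45.0 kcal/mol in electronic energy between the separate, relaxed molecules of the two sides at ωB97M-V/def2-TZVP//B3LYP-D3(BJ)/def2-SVP in the gas phase. The blind forecast of -40.0 kcal/mol for the reaction energy in electronic energy between the separate, relaxed molecules of the two sides at ωB97M-V/def2-TZVP//B3LYP-D3(BJ)/def2-SVP in the gas phase lies 5.0 kcal/mol over the calculated value.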